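`C=C(C(=O)N(C)C)/[CH:2]=[CH:9]\[CH:3]=[CH:4]/[CH3:1]`

Student: What happens to the hydrogen H1 along the path of `C=C(C(=O)N(C)C)/[CH:2]=[CH:9]\[CH:3]=[CH:4]/[CH3:1]>>C=C(C(=O)N(C)C)[CH2:2]/[CH:9]=[CH:3]\[CH:4]=[CH2:1]`?

Tutor: Begin with the bonds that have to be made and broken: H1-C2 forms and H1-C1 breaks. Now read the carbon chain off the drawing, one atom at a time. C1 is joined to C4, C4 to C3, C3 to C9 and C9 to C2, which makes a chain of five carbons. In the reactant C1 is a methyl carbon and holds H1, and C2 carries a single hydrogen. C2 is also joined to the carbon that bears the methylene end and the dimethylamide group, and that part of the molecule is drawn alike on both sides of the arrow. The drawn double bonds of the chain in the reactant are C9-C2 and C4-C3. On the right of the arrow, C4-C3 drops to a single bond, C9-C2 drops to a single bond, C1-C4 rises to a double bond and C3-C9 rises to a double bond. There C2 holds two hydrogens, one of them the former H1, and C1 is a methylene end.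

As drawn, from left to right, this step is a [1,5]-sigmatropic hydrogen shift.

Let us turn to the calculation, and take it slowly. The level is B3LYP-D3(BJ)/def2-SVP in the gas phase, the energies are given in electronic energy and a barrier is counted from the minimum at the reactant end of the path, unless something else is named. The bond orders are of Wiberg's kind, in the IAO basis and the charges are IAO charges.

Look at H1 and its two carbons, C1 and C2: 9% into the stretch of the path in which the bonds change, the electronic energy at B3LYP-D3(BJ)/def2-SVP in the gas phase stands at 20.6 kcal/mol above the minimum at the reactant end of the path; H1-C2 is 1.99 Å long (bond order 0.06), H1-C1 is 1.11 Å long (0.88).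

Where along the path does the transition state lie? The transition state lies at 50% of the stretch of the path in which the bonds change. For the climb to that point, the calculation gives a 38.3 kcal/mol barrier at B3LYP-D3(BJ)/def2-SVP in the gas phase, in electronic energy, above the minimum at the reactant end of the path. Beside it stands a 41.7 kcal/mol barrier at ωB97M-V/def2-TZVP//B3LYP-D3(BJ)/def2-SVP in the gas phase, in electronic energy, above the minimum at the reactant end of the path.

Which bond has come further at the transition state, H1-C1 or H1-C2? At the transition state, H1-C1 and H1-C2 are about equally far along.

And over the whole stretch, do these two bonds change together or one after the other? Along the path H1-C1 and H1-C2 change together.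

Return now to H1, with C2 and C1 in view: 95% into the stretch of the path in which the bonds change, the electronic energy at B3LYP-D3(BJ)/def2-SVP in the gas phase stands at 20.9 kcal/mol above the minimum at the reactant end of the path; H1-C2 is 1.11 Å long (bond order 0.86), H1-C1 is 2.01 Å long (0.05).

The point at 95% of that stretch is not the path's end: its energy stands 15.2 kcal/mol above the minimum at the product end of the path. The step carries a 5.7 kcal/mol reaction energy at B3LYP-D3(BJ)/def2-SVP in the gas phase, in electronic energy, between the minima at the two ends of the path.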